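A pyridine ring shares one edge with a pyrazole ring to form a fused core, and a phenylamino group sits on the pyridine ring at the carbon next to the ring nitrogen: `[C:4]([NH:6][c:1]1[n:3][nH]c2cnc(Nc3ccccc3)cc21)([CH2:5]Nc1ccccc1)=[O:7]`. The pyrazole carbon C1 stands between N3 and a ring-junction carbon, and it carries the amide nitrogen N6. N6 bears H6 and the carbonyl carbon C4. C4 holds O7 and the methylene carbon C5, and C5 leads through an amine nitrogen to a second phenyl ring. The step is a turn about the bond from carbon to nitrogen of an N-aryl amide. The moving part is C4-N6, with C1 and H6 as the groups on its nitrogen end and O7 and C5 as the groups on its carbon end. The fused core rides on N6 as the heavy partner, while the side chain through C5 stays on C4. The source of structures and energies is OrbMol v2, which is a neural network potential. The drawing leaves several questions open. Which group stands beside O7 at each end of the motion, and what path do the groups on N6 take between those ends? What happens to the length of C4-N6 on the way up? Do the bonds at N6 stay in one plane? Does C4-C5 respond? Does the fused core hold still on N6? How high does the barrier lie, and how far apart in energy do the two ends lie?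

In the starting form C1 stands on the side of O7, and in the final form H6 does. The torsion angle O7-C4-N6-H6 moves from about -175° through 71° at the top of the barrier to about 0°, and the torsion O7-C4-N6-C1 moves from about 10° in the starting form to -57° at the top of the barrier and to about -175° in the final form. At the top of the barrier both groups on N6 lean toward O7, one on each face of the carbonyl plane. C4-N6 reads 1.46 Å at the top of the barrier, against 1.37 Å in the starting form and 1.38 Å in the final form. The total of the bond angles around N6 reads about 340° at the top of the barrier, against 360° in the starting form and 360° in the final form. Only one of the two paths over the top was calculated. C4-C5 moves from 1.53 Å in the starting form to 1.51 Å at the top of the barrier and to 1.53 Å in the final form. The group joined through N6-C1 turns as well, and the departure from flat about N6-C1 passes from about 40° through about 40° at the top of the barrier to about 30°. OrbMol v2 was built to copy ωB97M-V/def2-TZVPD. The energies belong to the same three points along the path. Counting starts at the starting minimum, with gas-phase electronic energy. The step ends 4.6 kcal/mol above its start. The motion requires a climb of 19.0 kcal/mol to the saddle point, and the final form faces a barrier of 14.4 kcal/mol for the way back. The path started from one starting conformer.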